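Take the two four-membered rings in front of you, `CO[C:8]1=[N:7][C@H:2](c2cccc(Cl)c2)[CH2:3]1` and `CO[C:8]1=[N:7][C@H:2](C2OCCO2)[CH2:3]1`. Both carry a methoxy group on C8, both have a bare methylene at C3, and in both N7 is bonded to C8 and to C2. What differs? Only the group on C2: a 3-chlorophenyl group in one member, a dioxolanyl group in the other.

Now follow the reaction, `CO[C:8]1=[N:7][C@H:2](c2cccc(Cl)c2)[CH2:3]1>>CO[C:8](/[N:7]=[CH:2]/c1cccc(Cl)c1)=[CH2:3]`. C3-C2 breaks, C3-C8 rises to a double bond, N7-C2 rises to a double bond, and C8-N7 drops to a single bond. The other member, `CO[C:8]1=[N:7][C@H:2](C2OCCO2)[CH2:3]1>>CO[C:8](/[N:7]=[CH:2]/C1OCCO1)=[CH2:3]`, makes the same four changes. Where, then, does the varied group stand relative to all this? Directly on C2, the atom that gives up its bond to C3 and ends up double-bonded to N7.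

What would you make of that from the structures alone? The forecaster reasoned that the 3-chlorophenyl ring would line up with the forming carbon-nitrogen double bond and would stabilise the transition state. The forecaster argued that the dioxolanyl group would offer no such conjugation to C2 and would pull electron density away through its two oxygens. The forecaster expected the 3-chlorophenyl member to have the lower barrier and guessed the gap from what a conjugating aryl group should bring over a saturated carbon group.

The level is ωB97M-V/def2-TZVP//B3LYP-D3(BJ)/def2-SVP in the gas phase and the energies are given in electronic energy, unless something else is named; a barrier is counted from the reactant at its lowest located minimum. The blind forecast that the 3-chlorophenyl member would have the lower barrier holds: the barrier in electronic energy above the reactant at its lowest located minimum at ωB97M-V/def2-TZVP//B3LYP-D3(BJ)/def2-SVP in the gas phase for the 1,3-dioxolan-2-yl member, 41.4 kcal/mol, is higher than that for the 3-chlorophenyl member, 34.3 kcal/mol. As to the size, the blind forecast of 3.0 kcal/mol for the gap by which the 3-chlorophenyl member would lie below the other, both barriers taken in electronic energy above the reactant at its lowest located minimum at ωB97M-V/def2-TZVP//B3LYP-D3(BJ)/def2-SVP in the gas phase, came out 4.1 kcal/mol too small. Read from member to member, the barrier in electronic energy above the reactant at its lowest located minimum at ωB97M-V/def2-TZVP//B3LYP-D3(BJ)/def2-SVP in the gas phase of the 3-chlorophenyl member lies 7.1 kcal/mol below that of the 1,3-dioxolan-2-yl member.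

Now open each transition state and go through it, starting where the change was made. The bond orders are of Wiberg's kind, in the IAO basis and the charges are IAO charges, at B3LYP-D3(BJ)/def2-SVP. Where does each saddle point sit on the way from reactant to product? The transition state is central in both members. And the two ends of the breaking bond, C2 with its varied group and C3 with its methylene? The two members are about the same in the charge on C3 and the charge on C2, all at the transition state.

Then go on to where the step ends. Each member finishes as an open chain, `C=C(/N=C/c1cccc(Cl)c1)OC` in one case and `C=C(/N=C/C1OCCO1)OC` in the other, and you can see the ring is gone in both. How do those two end points compare in energy? The reaction energy in electronic energy between the separate, relaxed molecules of the two sides at ωB97M-V/def2-TZVP//B3LYP-D3(BJ)/def2-SVP in the gas phase for the 3-chlorophenyl member, 1.6 kcal/mol, is lower than that for the 1,3-dioxolan-2-yl member, 9.1 kcal/mol.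

And the barriers at the level of the geometries? The barrier in electronic energy above the reactant at its lowest located minimum at B3LYP-D3(BJ)/def2-SVP in the gas phase for the 1,3-dioxolan-2-yl member, 38.1 kcal/mol, is higher than that for the 3-chlorophenyl member, 29.1 kcal/mol.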